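`[N-:4]=[N+:5]=[O:8].N#CCOC(=O)[CH:3]=[CH2:9]`

Notes to self on what a quoted barrier stands for. Bonds to write down: O8-C3 forms and N4-C9 forms. Those are the two new bonds, and nothing is marked as breaking outright. The partners are `[N-:4]=[N+:5]=[O:8]` and the acrylate `N#CCOC(=O)[CH:3]=[CH2:9]`; the product is `N#CCOC(=O)[C@@H:3]1[O:8][N:5]=[N:4][CH2:9]1`.

Reading the drawings: O8 and N4 are the two ends of the three-atom unit, with N5 in the middle. C3 carries the ester group, and C9 is the methylene end of the alkene. O8 goes to the substituted carbon and N4 to the methylene carbon. C3-C9 drops to a single bond, and so does N5-O8. The reacting atoms O8, N5, N4, C9 and C3 form a ring of five atoms at the transition state, and the ester carbonyl there is given as s-cis to the reacting C3-C9 double bond. The cyano group sits out on the ester side chain and takes no part in the list of changing bonds.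

Questions I want answered for later. How high is the saddle point above the two molecules? Does that value stay put when the same geometries are handed to another level? Does a continuum solvent move it?

Convention before any energy: the level is ωB97M-V/def2-TZVP//B3LYP-D3(BJ)/def2-SVP in the gas phase and the energies are given in electronic energy, unless something else is named; a barrier is counted from the separated molecules. With that fixed, the calculation gives a barrier in electronic energy above the separated molecules at ωB97M-V/def2-TZVP//B3LYP-D3(BJ)/def2-SVP in the gas phase that comes to 28.8 kcal/mol.

Now the same saddle point at the other levels: keeping the structures of the saddle point and of the minima on both sides as B3LYP-D3(BJ)/def2-SVP gave them, the barrier in electronic energy above the separated molecules in the gas phase is 23.5 kcal/mol at B3LYP-D3(BJ)/def2-SVP, 25.6 kcal/mol at B3LYP/6-31G(d), 31.2 kcal/mol at ωB97X-D/def2-TZVP and 28.8 kcal/mol at ωB97M-V/def2-TZVP. Four values, one geometry, all legitimate quotes.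

Next, each shift against the level that made the geometry. On the one hand, going from B3LYP-D3(BJ)/def2-SVP to B3LYP/6-31G(d)//B3LYP-D3(BJ)/def2-SVP, in electronic energy in the gas phase, raises the barrier, counted from the separated molecules, by 2.1 kcal/mol. On the other hand, going from B3LYP-D3(BJ)/def2-SVP to ωB97X-D/def2-TZVP//B3LYP-D3(BJ)/def2-SVP, in electronic energy in the gas phase, raises the barrier, counted from the separated molecules, by 7.6 kcal/mol.

The surroundings come at the end of these notes. To begin, going from the gas phase to a conductor-like polarizable continuum model of acetonitrile at B3LYP-D3(BJ)/def2-SVP, in electronic energy, moves the barrier, counted from the separated molecules, by 0.6 kcal/mol, which counts as about the same. Next, going from the gas phase to the SMD (solvation model based on density) continuum model of acetonitrile at B3LYP-D3(BJ)/def2-SVP, in electronic energy, lowers the barrier, counted from the separated molecules, by 1.3 kcal/mol.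

Two entries remain. Here going from the gas phase to a conductor-like polarizable continuum model of toluene at B3LYP-D3(BJ)/def2-SVP, in electronic energy, moves the barrier, counted from the separated molecules, by 0.4 kcal/mol, which counts as about the same. Finally, going from the gas phase to the SMD (solvation model based on density) continuum model of toluene at B3LYP-D3(BJ)/def2-SVP, in electronic energy, moves the barrier, counted from the separated molecules, by 0.9 kcal/mol, which counts as about the same.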